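Question: in the reaction `C[Si:6](C)(C)[N:7](c1ccc(Cl)cc1)[CH:5]=[O:3]>>C[Si:6](C)(C)[O:3]/[CH:5]=[N:7]/c1ccc(Cl)cc1`, which bonds change at the reacting atoms, and how high is the barrier of this step?

Start with the groups on the reacting atoms. In the reactant N7 bears three substituents: the trimethylsilyl group through Si6, a para-chlorophenyl ring, and the formyl group through C5. C5 carries one hydrogen besides N7 and is double-bonded to O3, which has no other neighbour. Si6 carries three methyl groups besides N7. Read along the connections, the reacting atoms make an open chain, Si6, N7, C5, O3, with silicon at one end and the formyl oxygen at the other.

In the product the silicon stands on the oxygen: Si6 carries its three methyl groups and O3, O3 links Si6 to C5, and C5 keeps its hydrogen. N7 has two neighbours, C5 and the para-chlorophenyl ring, and it is double-bonded to C5. The double bond is drawn with the silyloxy group and the ring on opposite sides. Both structures hold the same atoms and neither bears a formal charge, so the step is an isomerisation in which the silyl group passes from nitrogen to oxygen.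

Four bonds are involved. Si6-N7 breaks and Si6-O3 forms. N7-C5 rises to a double bond and C5-O3 drops to a single bond. The three silicon-methyl bonds, the carbon-hydrogen bond on the formyl carbon, the bond from the nitrogen to the ring and the carbon-chlorine bond stand unchanged on both sides. Silicon has four neighbours in both structures, and C5 has three. The height of the barrier on the path between these two structures comes next.

Each number in a solvent rests on single points at the gas-phase geometries, in electronic energy at B3LYP-D3(BJ)/def2-SVP, and is set against the gas phase; the barrier is counted from the minimum at the reactant end of the path; up to 0.5 kcal/mol counts as about the same. The calculation finds a barrier of 20.5 kcal/mol in the gas phase for the passage of the silyl group from nitrogen to oxygen. For acetonitrile, the conductor-like model raises the barrier by 1.2 kcal/mol; SMD raises it by 0.4 kcal/mol: the second counts as about the same as in the gas phase. For toluene, the conductor-like model raises the barrier by 0.6 kcal/mol; SMD raises it by 0.1 kcal/mol: the second counts as about the same as in the gas phase. In the conductor-like model the barrier comes out 0.6 kcal/mol higher in acetonitrile than in toluene. The charges are IAO charges. The labelled atoms are, as drawn, Si6 of the trimethylsilyl group, N7 with the ring on it, C5 of the formyl group and O3, its oxygen, and the bonds that change at them are Si6-N7, which breaks, Si6-O3, which forms, N7-C5, which rises to a double bond, and C5-O3, which drops to a single bond. The labelled atoms bear about as much charge, whatever its sign, at the transition state as at the reactant end of the path. Take 100 steps computed alike whose labelled atoms bear about as much charge, signs aside, at the transition state: acetonitrile in the conductor-like model lowers the barrier in 46 of them, leaves it about the same in 36 and raises it in 18; this step is among the 18 with the higher barrier; in SMD acetonitrile leaves this step's barrier about the same.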